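`C[N+:3]([B-:2](F)(F)[CH2:6][C:9](c1ccccc1)=[CH2:7])=[CH2:4]>>C[N:3]([B:2](F)F)[CH2:4][CH2:7][C:9](c1ccccc1)=[CH2:6]`

`C[N+:3]([B-:2](F)(F)[CH2:6][C:9](c1cccc(C#N)c1)=[CH2:7])=[CH2:4]>>C[N:3]([B:2](F)F)[CH2:4][CH2:7][C:9](c1cccc(C#N)c1)=[CH2:6]`

As drawn, from left to right, either reaction is a transfer of the allyl group from boron to the imine carbon within the adduct of an allylborane with an imine, over a ring of six, giving an aminoborane.

The phenyl member and the 3-cyanophenyl member differ at a single site: the group on C9 is a phenyl ring in the phenyl member and, in the 3-cyanophenyl member, a phenyl ring that carries a cyano group meta to its point of attachment. Everything else in the two drawings is the same. Each reactant is a neutral adduct with two formal charges: B2 is formally negative and bears two fluorines, the allyl carbon C6 and N3; N3 is formally positive and bears a methyl group and a double bond to the methylene carbon C4. From C6 the allyl chain runs on to C9, whose double bond reaches the methylene end C7. In both reactions the bond C7-C4 forms and the bond C6-B2 breaks. C7-C9 drops to a single bond, C9-C6 rises to a double bond, and N3-C4 drops to a single bond. The reacting atoms B2, N3, C4, C7, C9 and C6 make up the ring of six. C9 lies in this ring between C6 and C7, and the varied group stands directly on it; C9 itself gains and loses no neighbour. The cyano group lies further off, on the benzene ring outside the reacting atoms. Each product is a neutral aminoborane: N3 bears the methyl group, C4 and a boron B2 with two fluorines, and the chain from C4 through C7 ends at C9, which carries the aryl group and a terminal double bond to C6.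

Electronic energy and the gas phase apply to every barrier here; one set of geometries, from B3LYP-D3(BJ)/def2-SVP, serves both levels; which barrier is the lower is said only for gaps over 1.0 kcal/mol; both members' barriers are counted from the reactant at its lowest located minimum. The members are compared by their boat transition states, and the chair ones are left out. At B3LYP-D3(BJ)/def2-SVP, the phenyl member has a barrier of 12.0 kcal/mol and the 3-cyanophenyl member one of 13.6 kcal/mol: the phenyl member has the lower barrier, by 1.6 kcal/mol. The phenyl member comes to a barrier of 16.3 kcal/mol at ωB97M-V/def2-TZVP, the 3-cyanophenyl member to one of 18.0 kcal/mol; the gap is 1.7 kcal/mol, and the lower barrier is the phenyl member's. The barriers move by +4.3 kcal/mol for the phenyl member and by +4.4 kcal/mol for the 3-cyanophenyl member between B3LYP-D3(BJ)/def2-SVP and ωB97M-V/def2-TZVP; with its sign, as the 3-cyanophenyl member's barrier less the phenyl member's, the gap reads +1.6 kcal/mol and then +1.7 kcal/mol: a move of 0.1 kcal/mol. For the 101 pairs counted in this class, which 97 reactions make up, barriers move by 4.1 kcal/mol in the median, gaps by 0.4 kcal/mol, each taken without its sign; in eight of ten pairs the gap moves by 0.7 kcal/mol at most; the order that is called at B3LYP-D3(BJ)/def2-SVP, in 71 pairs, stands at ωB97M-V/def2-TZVP in 70, is turned round in none and is too close to call in 1; this pair is among those counted. Turning to a further pair of the class, carry the gap over from B3LYP-D3(BJ)/def2-SVP to ωB97M-V/def2-TZVP unchanged and allow 0.7 kcal/mol, which covers eight cases of ten; the barriers themselves move at least twice as far: 4.1 kcal/mol in the median against 0.4 kcal/mol; these numbers are on the change of level alone, not on how true either level is. Worked on this pair: a move of 0.1 kcal/mol, within the allowance of 0.7 kcal/mol; the pair's order holds: the phenyl member has the lower barrier at B3LYP-D3(BJ)/def2-SVP and at ωB97M-V/def2-TZVP.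

How often such an estimate holds was counted on some computed cases of the class; for further cases it may hold less often.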